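As drawn, `C[C:9](=O)[N:1](C)N[C:2](=O)[NH2:6]` is a chain in which N1 carries three things: a methyl group, the acetyl carbon C9, and the second nitrogen of the hydrazine unit. That second nitrogen bears one hydrogen and is joined to the carbonyl carbon C2, and C2 in turn holds the terminal amino nitrogen N6. The two carbonyl carbons, C9 and C2, therefore sit on opposite sides of the nitrogen-nitrogen link, each attached to a nitrogen that the other is to receive.

The products make the bookkeeping plain. In `C[N:1]1N[C:2]1=O` the bond N1-C2 forms, and a ring of three atoms is closed by it. In `C[C:9](=O)[NH2:6]` the bond C9-N6 forms, which turns the acetyl group into a primary amide. To allow this, C2-N6 breaks and N1-C9 breaks. Two bonds form and two break, all in the same step, and at the saddle point the reacting atoms N1, C2, N6 and C9 form a ring of four atoms.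

The saddle point and the minima on both sides of it were optimised at B3LYP-D3(BJ)/def2-SVP; the other levels considered are single points on those geometries. How high is the barrier of such an exchange? By what amount does the number differ once the dispersion term is left out, or once a different level is applied? And what does the step cost between its two end points?

On conventions: unless something else is named, an energy here is an electronic energy at B3LYP-D3(BJ)/def2-SVP in the gas phase, and a barrier is counted from the minimum at the reactant end of the path.

The shifts come first. Regarding dispersion, at B3LYP-D3(BJ)/def2-SVP, in electronic energy, the D3(BJ) dispersion term moves the barrier, counted from the minimum at the reactant end of the path, by 0.9 kcal/mol, which counts as about the same. For the remaining level, set against B3LYP-D3(BJ)/def2-SVP, M06-2X/def2-TZVP//B3LYP-D3(BJ)/def2-SVP lowers the barrier, counted from the minimum at the reactant end of the path, by 1.1 kcal/mol, both in electronic energy in the gas phase.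

As for the barriers themselves, with the saddle point and the minima on both sides kept as optimised at B3LYP-D3(BJ)/def2-SVP, the barrier in electronic energy above the minimum at the reactant end of the path in the gas phase comes to 85.6 kcal/mol at B3LYP-D3(BJ)/def2-SVP, 86.5 kcal/mol at B3LYP/def2-SVP and 84.5 kcal/mol at M06-2X/def2-TZVP.

The reaction energies are taken in the same order of levels. At the geometry's own level the step has a reaction energy of 45.5 kcal/mol in electronic energy between the minima at the two ends of the path at B3LYP-D3(BJ)/def2-SVP in the gas phase. Leaving out the dispersion term yields a reaction energy of 42.2 kcal/mol in electronic energy between the minima at the two ends of the path at B3LYP/def2-SVP//B3LYP-D3(BJ)/def2-SVP in the gas phase. The last single point returns a reaction energy of 44.1 kcal/mol in electronic energy between the minima at the two ends of the path at M06-2X/def2-TZVP//B3LYP-D3(BJ)/def2-SVP in the gas phase.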